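The question is how high the barriers are for the two ways in which `CC[C@]1(c2ccc(C(C)=O)cc2)CC(=O)O1` can fall apart, loss of a ketene or loss of carbon dioxide, and which bonds change on each way.

The molecule holds a four-membered ring, closed through one oxygen atom. The labelled structure is `CC[C@:5]1(c2ccc(C(C)=O)cc2)[CH2:3][C:9](=O)[O:8]1`. C5 is the substituted ring carbon: it bears an ethyl group and an aryl ring, and that aryl ring carries an acetyl group para to C5. C3 is a methylene group between C5 and C9. C9 is a carbonyl carbon with its own exocyclic oxygen, and it is bound to the ring oxygen O8, which closes back onto C5.

Each path cuts two ring bonds and keeps the other two. One branch of the fork is the loss of a ketene, `CC[C@:5]1(c2ccc(C(C)=O)cc2)[CH2:3][C:9](=O)[O:8]1>>CC[C:5](c1ccc(C(C)=O)cc1)=[O:8].O=[C:9]=[CH2:3]`. Here C3-C5 and O8-C9 break. C3-C9 rises to a double bond, and C5-O8 rises to a double bond. The fragments are the ketene `C=C=O` and the ketone `CCC(=O)c1ccc(C(C)=O)cc1`.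

The other branch is the loss of carbon dioxide, `CC[C@@:5]1(c2ccc(C(C)=O)cc2)[CH2:3][C:9](=O)[O:8]1>>CC[C:5](c1ccc(C(C)=O)cc1)=[CH2:3].O=[C:9]=[O:8]`. This branch is drawn from the mirror image of the reactant shown above, but either enantiomer can take either path. Here C3-C9 and C5-O8 break, the other pair of ring bonds. C3-C5 rises to a double bond, and O8-C9 rises to a double bond. The fragments are the alkene `C=C(CC)c1ccc(C(C)=O)cc1` and carbon dioxide `O=C=O`.

The forecaster reasoned that C5 would take up positive character well on the carbon dioxide path, since a tertiary benzylic centre should handle it. It thought that the aryl ring would still spread that charge despite the para acetyl group. It argued that carbon dioxide would leave as an exceptionally stable molecule. The forecaster argued that the ketene path would have to cut a strong carbon-carbon bond and make a high-energy fragment. It expected that C3 would take on carbanion-like character, and mistakenly saw nothing on that carbon to stabilise it, though the adjacent C9 carbonyl can do so, as in an enolate. The forecaster expected that the carbon dioxide path would have the lower barrier, and it guessed a size for the gap between the two paths.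

Barriers are counted from the reactant at its lowest located minimum; unless something else is named they are given in electronic energy, in the gas phase, at ωB97M-V/def2-TZVP//B3LYP-D3(BJ)/def2-SVP. On the order of the two barriers, the blind forecast that the loss of carbon dioxide path would have the lower barrier holds: the barrier in electronic energy above the reactant at its lowest located minimum at ωB97M-V/def2-TZVP//B3LYP-D3(BJ)/def2-SVP in the gas phase on the loss of a ketene path, 55.3 kcal/mol, is higher than that on the loss of carbon dioxide path, 39.6 kcal/mol. The blind forecast of 15.0 kcal/mol for the gap by which the loss of carbon dioxide path would lie below the other, both barriers taken in electronic energy above the reactant at its lowest located minimum at ωB97M-V/def2-TZVP//B3LYP-D3(BJ)/def2-SVP in the gas phase, came out 0.7 kcal/mol too small, which counts as a hit.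

The two transition states can now be followed one at a time. Bond orders are Wiberg bond orders in the IAO basis, at B3LYP-D3(BJ)/def2-SVP. For the loss of a ketene, C3-C5 stands at 71% of its change in bond order at the transition state of the loss of a ketene path, and O8-C9 stands at 42% of its change in bond order. The two breaking bonds have made 57% of their change in bond order on average. The calculation also gives this path a 48.2 kcal/mol barrier in electronic energy above the reactant at its lowest located minimum at B3LYP-D3(BJ)/def2-SVP in the gas phase on the loss of a ketene path.

The loss of carbon dioxide is taken in the same way. For this path, C3-C9 stands at 31% of its change in bond order at the transition state of the loss of carbon dioxide path, and C5-O8 stands at 84% of its change in bond order. The two breaking bonds have made 57% of their change in bond order on average. This path also has a 32.9 kcal/mol barrier in electronic energy above the reactant at its lowest located minimum at B3LYP-D3(BJ)/def2-SVP in the gas phase on the loss of carbon dioxide path.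

Side by side, the loss of carbon dioxide path is favoured over the loss of a ketene path, of the paths computed, and the barrier in electronic energy above the reactant at its lowest located minimum at ωB97M-V/def2-TZVP//B3LYP-D3(BJ)/def2-SVP in the gas phase of the loss of a ketene path lies 15.7 kcal/mol above that of the loss of carbon dioxide path.

What do the two sides of each reaction show? The reaction energy in electronic energy between the separate, relaxed molecules of the two sides at ωB97M-V/def2-TZVP//B3LYP-D3(BJ)/def2-SVP in the gas phase on the loss of carbon dioxide path, -6.1 kcal/mol, is lower than that on the loss of a ketene path, 27.9 kcal/mol.

How far have the breaking bonds come on average? The mean share of their change in bond order that the two breaking bonds have made at the transition state of the loss of carbon dioxide path, 57%, and that at the transition state of the loss of a ketene path, 57%, are about the same.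

Which of the two breaking bonds has gone further on each path? At the transition state of the loss of a ketene path, O8-C9 is less advanced than C3-C5, and C5-O8 is further along than C3-C9 at the transition state of the loss of carbon dioxide path.

How evenly do the two bonds move? The synchronicity at the transition state of the loss of carbon dioxide path, 0.53, is smaller than that at the transition state of the loss of a ketene path, 0.74.

Where does each transition state sit along its path? The transition state is central in both paths.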